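`Cl[C:1]#[N+:6][N-:4]c1ccccc1.FC(F)(F)C[C:3]#[CH:5]>>FC(F)(F)C[c:3]1[c:1](Cl)[n:6][n:4](-c2ccccc2)[cH:5]1`

`Cl[C:1]#[N+:6][N-:4]c1ccccc1.c1cc(C[C:3]#[CH:5])co1>>Cl[c:1]1[n:6][n:4](-c2ccccc2)[cH:5][c:3]1Cc1ccoc1`

The two reactions shown share their class: either one, taken from left to right as drawn, is a 1,3-dipolar cycloaddition of a nitrile imine to an alkyne.

The trifluoromethyl member and the 3-furyl member put the same nitrile imine on the left-hand side: a chain of C1, N6 and N4, with chlorine on C1, a phenyl group on N4, a formal plus charge on N6 and a formal minus charge on N4. Beside it stands a terminal alkyne in each member, with C3 triply bonded to C5. C5 carries hydrogen and C3 carries a methylene carbon. Each right-hand side is a single molecule built around a five-membered ring of C1, N6, N4, C5 and C3. The formal charges are gone from it. In both members, the right-hand side has two bonds that the left-hand side lacks: C1-C3 and N4-C5. The triple bonds C3-C5 and C1-N6 are gone, and each of those atom pairs remains joined as a ring bond.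

One group separates the members. The trifluoromethyl member has a trifluoromethyl group on the methylene carbon, and the 3-furyl member has a 3-furyl group there, bonded through a carbon of its oxygen-containing ring. On each side of each reaction, that methylene carbon stands between the group and C3. The changed group therefore sits one atom removed from C3, on no atom whose bonds change and next to none.

Gas phase and electronic energy are common to the four reaction energies; reaction energies are ranked with their signs, the more negative being the lower, and not ranked at 1.0 kcal/mol or less apart; a reaction energy is, for both members, the difference between the separate, relaxed molecules of the two sides, left-hand side subtracted from right-hand side; at neither level is a structure relaxed again: reactants and products stand as optimised at B3LYP-D3(BJ)/def2-SVP.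

The reaction energies at M06-2X/def2-TZVP are -114.1 kcal/mol (the trifluoromethyl member) and -112.1 kcal/mol (the 3-furyl member); the two differ by 2.0 kcal/mol, with the trifluoromethyl member the lower.

At ωB97M-V/def2-TZVP the reaction energy of the trifluoromethyl member is -118.4 kcal/mol and that of the 3-furyl member -116.6 kcal/mol: the trifluoromethyl member is lower in reaction energy by 1.8 kcal/mol.

The 3-furyl member's reaction energy less the trifluoromethyl member's equals the energy of an exchange on paper, in which the 3-furyl member's reaction runs forwards and the trifluoromethyl member's backwards.

The trifluoromethyl member's reaction energy shifts by -4.3 kcal/mol between M06-2X/def2-TZVP and ωB97M-V/def2-TZVP; the 3-furyl member's shifts by -4.5 kcal/mol; the difference was +2.0 kcal/mol and becomes +1.8 kcal/mol: a change of 0.2 kcal/mol.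

For 114 pairs from 136 reactions of the class, one reaction energy shifts by 4.3 kcal/mol and a pair's difference by 0.3 kcal/mol (median sizes); in eight pairs out of ten the difference changes by 0.6 kcal/mol at most; ranking is possible at M06-2X/def2-TZVP for 89 pairs: at ωB97M-V/def2-TZVP the ranking comes out the same in 85, opposite in none, too close to call in 4; that count includes this pair.

If the pair is a new one of this class, the difference at M06-2X/def2-TZVP serves as the estimate at ωB97M-V/def2-TZVP, to within 0.6 kcal/mol eight times out of ten; the lower member stays the lower in 85 of 89 pairs that can be ranked; the 0.3 kcal/mol of a difference compares with 4.3 kcal/mol for a reaction energy on its own: at least double; the 0.6 kcal/mol reflects how the differences scatter, not how accurate either level is.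

Held against that rule, this pair's difference changes by 0.2 kcal/mol, within the rule's 0.6 kcal/mol; and the trifluoromethyl member keeps the lower reaction energy from M06-2X/def2-TZVP to ωB97M-V/def2-TZVP.

How often such an estimate holds was counted on some computed cases of the class; for further cases it may hold less often.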